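`C[N:7]([Cl:1])[B-:9]1([c:3]2ccc(Cl)cc2)OCCO1`

Start with what is bonded to what. N7 carries a methyl group and the chlorine Cl1, and its third neighbour is B9. B9 is the atom with the formal negative charge, and it holds the aryl carbon C3 as well as two ring oxygens. The ring on boron is closed by two methylene carbons. The aryl ring bears a second chlorine para to C3, and that chlorine stays untouched. The reaction as drawn is `C[N:7]([Cl:1])[B-:9]1([c:3]2ccc(Cl)cc2)OCCO1>>C[N:7]([B:9]1OCCO1)[c:3]1ccc(Cl)cc1.[Cl-:1]`. As drawn, from left to right, this step is a shift of carbon from boron to nitrogen with loss of chloride. What must change? C3-N7 forms, C3-B9 breaks and N7-Cl1 breaks, while nitrogen stays bonded to boron on both sides of the arrow. Boron ends without its formal charge, and the lost chlorine leaves as chloride.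

How hard should that be? From the structures one would expect the aryl group to shift readily, with chlorine on nitrogen as a good leaving group. The forecaster reasoned that the para chlorine would reduce the aptitude of the ring to migrate only slightly. It expected a barrier typical of such shifts. The forecaster argued that a weak nitrogen-chlorine bond and a carbon-boron bond would be exchanged for a carbon-nitrogen bond and a strengthened boron-nitrogen bond. It assumed that the continuum medium would treat both sides comparably. A strongly downhill reaction should result from that exchange.

A barrier quoted alone leaves open what was counted from what. The level is ωB97M-V/def2-TZVP//B3LYP-D3(BJ)/ma-def2-SVP (with p functions on hydrogen) in a conductor-like polarizable continuum model of tetrahydrofuran, the energies are given in electronic energy and a barrier is counted from the reactant at its lowest located minimum, unless something else is named; the geometries were optimised in that medium too. The climb from reactant to saddle point is then settled: the calculation finds a barrier of 21.7 kcal/mol in electronic energy above the reactant at its lowest located minimum at ωB97M-V/def2-TZVP//B3LYP-D3(BJ)/ma-def2-SVP (with p functions on hydrogen) in a conductor-like polarizable continuum model of tetrahydrofuran. The blind forecast of 14.0 kcal/mol for the barrier in electronic energy above the reactant at its lowest located minimum at ωB97M-V/def2-TZVP//B3LYP-D3(BJ)/ma-def2-SVP (with p functions on hydrogen) in a conductor-like polarizable continuum model of tetrahydrofuran proved 7.7 kcal/mol too low.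

Is electronic energy the quantity to quote, though? With zero-point energy the step shows a barrier of 20.6 kcal/mol in electronic energy with zero-point energy above the reactant at its lowest located minimum at ωB97M-V/def2-TZVP//B3LYP-D3(BJ)/ma-def2-SVP (with p functions on hydrogen) in a conductor-like polarizable continuum model of tetrahydrofuran. Enthalpy comes next, with a barrier of 20.7 kcal/mol in enthalpy above the reactant at its lowest located minimum at ωB97M-V/def2-TZVP//B3LYP-D3(BJ)/ma-def2-SVP (with p functions on hydrogen) in a conductor-like polarizable continuum model of tetrahydrofuran. The free energy of activation is the difference in free energy between the saddle point and the reactant, the quantity on which a rate depends. The harmonic treatment yields a barrier of 20.5 kcal/mol in free energy (harmonic, 1 atm) above the reactant at its lowest located minimum at ωB97M-V/def2-TZVP//B3LYP-D3(BJ)/ma-def2-SVP (with p functions on hydrogen) in a conductor-like polarizable continuum model of tetrahydrofuran. Does the standard state matter here? Moving it gives a barrier of 20.5 kcal/mol in free energy (harmonic, 1 M) above the reactant at its lowest located minimum at ωB97M-V/def2-TZVP//B3LYP-D3(BJ)/ma-def2-SVP (with p functions on hydrogen) in a conductor-like polarizable continuum model of tetrahydrofuran. The low modes deserve their own check, and their treatment brings a barrier of 20.4 kcal/mol in free energy (low modes after Grimme, 1 atm) above the reactant at its lowest located minimum at ωB97M-V/def2-TZVP//B3LYP-D3(BJ)/ma-def2-SVP (with p functions on hydrogen) in a conductor-like polarizable continuum model of tetrahydrofuran. Its companion at the other standard state is a barrier of 20.4 kcal/mol in free energy (low modes after Grimme, 1 M) above the reactant at its lowest located minimum at ωB97M-V/def2-TZVP//B3LYP-D3(BJ)/ma-def2-SVP (with p functions on hydrogen) in a conductor-like polarizable continuum model of tetrahydrofuran. What does the same change of kind do at the level of the geometry itself? Going from electronic energy to free energy (low modes after Grimme, 1 M) at B3LYP-D3(BJ)/ma-def2-SVP (with p functions on hydrogen) in a conductor-like polarizable continuum model of tetrahydrofuran lowers the barrier, counted from the reactant at its lowest located minimum, by 1.3 kcal/mol.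

What happens if the structures stay and the functional changes? Level after level on the same structures (the saddle point and the minima on both sides, from B3LYP-D3(BJ)/ma-def2-SVP (with p functions on hydrogen)), the barrier in electronic energy above the reactant at its lowest located minimum in a conductor-like polarizable continuum model of tetrahydrofuran reads 11.6 kcal/mol at B3LYP-D3(BJ)/ma-def2-SVP (with p functions on hydrogen), 22.5 kcal/mol at M06-2X/def2-TZVP, 18.1 kcal/mol at PBE0-D3(BJ)/def2-TZVP and 21.7 kcal/mol at ωB97M-V/def2-TZVP.

Where does the step lead, then? The path ends with a reaction energy that comes to -65.1 kcal/mol in electronic energy between the minima at the two ends of the path at ωB97M-V/def2-TZVP//B3LYP-D3(BJ)/ma-def2-SVP (with p functions on hydrogen) in a conductor-like polarizable continuum model of tetrahydrofuran. The step also shows a reaction energy that comes to -74.1 kcal/mol in electronic energy between the minima at the two ends of the path at B3LYP-D3(BJ)/ma-def2-SVP (with p functions on hydrogen) in a conductor-like polarizable continuum model of tetrahydrofuran. The separated species have a reaction energy that comes to -61.0 kcal/mol in electronic energy between the separate, relaxed molecules of the two sides at ωB97M-V/def2-TZVP//B3LYP-D3(BJ)/ma-def2-SVP (with p functions on hydrogen) in a conductor-like polarizable continuum model of tetrahydrofuran. The blind forecast of -45.0 kcal/mol for the reaction energy in electronic energy between the separate, relaxed molecules of the two sides at ωB97M-V/def2-TZVP//B3LYP-D3(BJ)/ma-def2-SVP (with p functions on hydrogen) in a conductor-like polarizable continuum model of tetrahydrofuran proved 16.0 kcal/mol too high.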